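What happens to the bonds in the step `C[N:2](C)[CH2:5][C@@H:7](C)[O:9]O>>C[N:2](C)[C@@H:7](C)[CH2:5][O:9]O`, what barrier does it have in two kinds of calculation, and what does that tell about a next step with the same changes of bonds? As drawn, the reactant carries a dimethylamino group on the methylene carbon C5 and a hydroperoxy group on the neighbouring carbon C7, which also bears a methyl group and one hydrogen. A carbon-nitrogen bond forms, a carbon-oxygen bond forms, a carbon-nitrogen bond breaks and a carbon-oxygen bond breaks: this step and the other members of its class, steps that start from one molecule, taken from two public data sets and computed anew, share this pattern of bonds. The sorting looks at the changing bonds and at which of them share an atom, at nothing beyond in the molecule; the members hold up to 10 non-hydrogen atoms.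

The reactant is one neutral open-chain molecule, a tertiary amine and a hydroperoxide at once, with no ring and no double bond as drawn. N2 bears two methyl groups and has no hydrogen. C7 is a stereocentre. O9 is the inner oxygen of the peroxide, and the outer oxygen bonded to it bears a hydrogen. Four bonds change, all of them at the two carbons: at C5, C5-N2 breaks and C5-O9 forms; at C7, C7-O9 breaks and C7-N2 forms. At the saddle point the reacting atoms N2, C5, C7 and O9 form a ring of four atoms. In the product `C[C@@H:7]([CH2:5][O:9]O)[N:2](C)C`, C5 is a methylene carbon bearing the hydroperoxy group, and C7 bears the dimethylamino group.

Barriers from the minimum at the reactant end of the path, in electronic energy, in the gas phase, on geometries optimised at B3LYP-D3(BJ)/def2-SVP. Between M06-2X/def2-TZVP and ωB97M-V/def2-TZVP this step's barrier moves by +0.2 kcal/mol: from 74.9 kcal/mol to 75.1 kcal/mol. The 107 steps of its class computed alike show -2.1 kcal/mol in the median for that change, eight of ten between -3.6 kcal/mol and -0.8 kcal/mol: this step lies over the upper end of that span. For a next step of this class computed alike, add the class's median to its barrier at M06-2X/def2-TZVP and allow 1.5 kcal/mol either way for the barrier at ωB97M-V/def2-TZVP: the sum lay that near in eight of ten or more of the steps counted. For this step the sum of 74.9 kcal/mol and the median is 72.8 kcal/mol; the barrier at ωB97M-V/def2-TZVP is 75.1 kcal/mol, 2.3 kcal/mol away, outside the allowance; without the median the distance is 0.2 kcal/mol; on this step the median added makes the miss larger, not smaller. This step is one of the 107 steps counted.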